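What do the drawn structures tell before any energy is asked for? The reactant `N[C:2]1(O)[CH2:7][NH:4][NH:5][CH2:8]1` is a saturated ring of five atoms. C2 carries an amino group and a hydroxyl group and is joined to two methylene carbons, C7 and C8. C7 is bonded to N4, C8 to N5, and the two nitrogens, each bearing one hydrogen, are bonded to one another. The products are `[H]/[N:4]=[NH+:5]/[CH2-:8]` and `N[C:2](O)=[CH2:7]`, so the ring has to come apart in two places. C2-C8 breaks, and C7-N4 breaks. C2-C7 rises to a double bond and keeps the amino and hydroxyl groups on C2. N4-N5 rises to a double bond in the three-atom fragment, which is drawn with a positive formal charge on N5 and a negative one on C8. At the saddle point the reacting atoms form a ring of five atoms.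

How high is the barrier to this cleavage, and how far does the answer depend on the level that is asked? A number means nothing until its convention is fixed, and here what follows is electronic energy at B3LYP-D3(BJ)/def2-SVP in the gas phase wherever nothing else is named, with each barrier counted from the minimum at the reactant end of the path. The saddle point and the minima on both sides were optimised at B3LYP-D3(BJ)/def2-SVP, and every other level is a single point on those geometries. With that settled, the calculation gives a 53.9 kcal/mol barrier in electronic energy above the minimum at the reactant end of the path at B3LYP-D3(BJ)/def2-SVP in the gas phase. What does the product side cost? For that the calculation gives a 30.9 kcal/mol reaction energy in electronic energy between the minima at the two ends of the path at B3LYP-D3(BJ)/def2-SVP in the gas phase.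

What happens when the same structures are evaluated with the level nearest in name? The calculation then gives a 54.5 kcal/mol barrier in electronic energy above the minimum at the reactant end of the path at B3LYP/def2-SVP//B3LYP-D3(BJ)/def2-SVP in the gas phase, alongside a 29.5 kcal/mol reaction energy in electronic energy between the minima at the two ends of the path at B3LYP/def2-SVP//B3LYP-D3(BJ)/def2-SVP in the gas phase. As for the shift, going from B3LYP-D3(BJ)/def2-SVP to B3LYP/def2-SVP//B3LYP-D3(BJ)/def2-SVP, in electronic energy in the gas phase, moves the barrier, counted from the minimum at the reactant end of the path, by 0.7 kcal/mol, which counts as about the same.

And the remaining level, whose name differs in both parts? Here the calculation gives a 62.1 kcal/mol barrier in electronic energy above the minimum at the reactant end of the path at M06-2X/def2-TZVP//B3LYP-D3(BJ)/def2-SVP in the gas phase. The two ends of the path are separated by a 37.9 kcal/mol reaction energy in electronic energy between the minima at the two ends of the path at M06-2X/def2-TZVP//B3LYP-D3(BJ)/def2-SVP in the gas phase. Set against the geometry's own level, going from B3LYP-D3(BJ)/def2-SVP to M06-2X/def2-TZVP//B3LYP-D3(BJ)/def2-SVP, in electronic energy in the gas phase, raises the barrier, counted from the minimum at the reactant end of the path, by 8.2 kcal/mol.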